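The bonds that have to be made and broken are read off the reaction as drawn: `C1CC[C@@:1](C2CC2)([N+:2](=[O:5])[O-:6])[CH2:8]CC1>>[O:5]=[N:2][OH:6].C1CC[C:1](C2CC2)=[CH:8]CC1`. As drawn, from left to right, this step is a five-centre loss of nitrous acid from a nitroalkane. One bond is new on the product side, H8-O6, and two are gone, H8-C8 and C1-N2. The reactant is a cycloheptane, a seven-membered carbocycle, in which one ring carbon carries both a nitro group and a cyclopropyl group. That ring carbon is C1, and N2 is the nitrogen of the nitro group. C8 is the ring methylene next to C1, and H8 is one of its two hydrogens. As drawn, N2 has a formal positive charge and O6 a formal negative charge, and O5 is the doubly bonded oxygen. The product side holds two molecules. One is nitrous acid, in which O6 bears the former H8, O5 is doubly bonded to N2, and no formal charge remains. The other is a cycloheptene with a cyclopropyl group on one alkene carbon. In this molecule C8-C1 rises to a double bond. C1, which has no hydrogen in the reactant, is the alkene carbon bearing the cyclopropyl group, and C8 is the alkene carbon with one hydrogen. In this class one molecule becomes two; each reaction energy is the difference between the separate, relaxed molecules of the two sides: what the product side has, less what the reactant side has; geometries, harmonic frequencies and energies are all computed at B3LYP-D3(BJ)/def2-SVP in the gas phase. This step has an electronic reaction energy of 24.3 kcal/mol; with zero-point energy it stands at 20.1 kcal/mol: a correction of -4.2 kcal/mol. Zero-point energy is what vibrations hold even at absolute zero; two molecules made from one have fewer vibrations together than the one had. Over all 8,144 computed steps in which one molecule becomes two, whatever their class, none larger than 24 non-hydrogen atoms, the correction has a median of -3.8 kcal/mol, and four in five lie between -5.0 kcal/mol and -2.4 kcal/mol; for any such step of a class not counted here: take 3.8 kcal/mol off its electronic reaction energy; margin 1.4 kcal/mol. Set apart as this class, 66 counted steps show a median correction of -4.3 kcal/mol, with -4.7 kcal/mol to -3.8 kcal/mol for four in five; this step lies inside that range. For a further step of the class: take 4.3 kcal/mol off its electronic reaction energy to obtain the one with zero-point energy; margin 0.5 kcal/mol, as far as that range reaches from the median; a margin here is on the correction alone, not on the reaction energy's own accuracy. The coarser rule, worked on this step, gives 20.5 kcal/mol where the calculation has 20.1 kcal/mol: 0.4 kcal/mol apart, inside the coarser rule's margin of 1.4 kcal/mol. By the class's rule the estimate is 24.3 kcal/mol less 4.3 kcal/mol, or 20.0 kcal/mol: a gap of 0.1 kcal/mol to the computed 20.1 kcal/mol, inside that rule's margin of 0.5 kcal/mol; the nearer estimate is the class's.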